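The groups at the reacting atoms can be read straight from the structures as drawn in `C/[N:9]=[N+:4](\C)[N-:3]C(=O)C(F)(F)F.C[C:5]#[C:8]C(F)(F)F>>C[N:9]1[N:4](C)[N:3](C(=O)C(F)(F)F)[C:8](C(F)(F)F)=[C:5]1C`. As drawn, from left to right, this step is a 1,3-dipolar cycloaddition of an azimine to an alkyne. In the azimine `C/[N:9]=[N+:4](\C)[N-:3]C(=O)C(F)(F)F` three nitrogens form a chain. The terminal atom N9 carries a methyl group and is joined by a double bond to N4, the central atom, which carries a second methyl group and the formal positive charge. N4 is joined by a single bond to N3, the other end of the chain, which carries the formal negative charge and a trifluoroacetyl group. A carbonyl carbon therefore stands directly on N3, and that carbon bears a trifluoromethyl group. In the alkyne `C[C:5]#[C:8]C(F)(F)F` the triple bond joins C5 and C8; C5 carries a methyl group and C8 a trifluoromethyl group. The two ends of the alkyne are thus different, and the reaction as drawn pairs them with the two ends of the azimine in one particular way: N9, with its methyl group, is joined to the methyl-bearing C5, and N3, with its trifluoroacetyl group, is joined to C8, which bears the trifluoromethyl group. Two bonds form, N9-C5 and N3-C8. N9-N4 drops to a single bond, and C5-C8, a triple bond in the alkyne, is a double bond in the product. N4-N3 is drawn as a single bond on both sides. New in the product is a five-membered ring of three nitrogens and two carbons, drawn with no formal charges. The geometries come from B3LYP-D3(BJ)/def2-SVP; the barriers, electronic energies in the gas phase, count from the separated molecules. 15.1 kcal/mol at M06-2X/def2-TZVP, 13.0 kcal/mol at ωB97M-V/def2-TZVP: this step's barrier moves by -2.1 kcal/mol between the two. The 255 steps of its class computed alike show -0.9 kcal/mol in the median for that change, eight of ten between -1.7 kcal/mol and -0.2 kcal/mol: this step lies under the lower end of that span. The barrier at M06-2X/def2-TZVP with the class's median added came within 0.8 kcal/mol of the barrier at ωB97M-V/def2-TZVP in eight of ten or more of these steps: allow for as much on a next step of the class. Tried on this step: 14.2 kcal/mol expected, 13.0 kcal/mol found at ωB97M-V/def2-TZVP: off by 1.2 kcal/mol, outside the allowance.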